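First, the neighbours of the ring-to-ring bond on this drawing: `c1([cH:8][c:10]([c:7]([OH:6])cc1)-[c:2]1[c:4](cnc(SC)[n:3]1)[S:5]c1n(C)ccn1)OC`. Around C10-C2, C8 bears a hydrogen, C7 bears a hydroxy group, N3 is bare and C4 bears a sulfur substituent. That bond, C10-C2, joins a phenol ring to a pyrimidine ring, and an imidazole hangs off S5. No bond forms or breaks: this is the passage of two linked aromatic rings through one plane. In the flat form C7 lines up with N3, and C8 with C4. Both geometries and energies were computed with OrbMol v2 (a neural network potential).

The forecaster, holding only the drawing and the motion, began with O6-H6 reaching across to N3 to complete a ring, and took that hydrogen bond as the main feature of the start. H8 pressing toward the large sulfur S5 looked like the main cost of lying flat, so the forecaster pictured a moderate twist, with the hydrogen bond bent but kept. The imidazole was sent out of the pyrimidine plane, away from the phenol, and S5 was allowed to splay outward a little. The twist came from weighing two extremes: a plain ortho-substituted biaryl turned well out of plane, the hydrogen bond alone held the rings almost level, and the forecaster settled in between. The barrier was read as the climb from that twisted minimum to the flat form, where a stronger hydrogen bond and better conjugation partly paid for the compression at H8 and S5, and the forecaster called it small.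

The energy comes first. Counting starts at the starting form, in gas-phase electronic energy. The path crosses a 4.1 kcal/mol barrier. The path started from one starting conformer. The guess for the barrier, 2.0 kcal/mol, turned out 2.1 kcal/mol too low. The step ends 2.5 kcal/mol above its start, leaving 1.6 kcal/mol for the reverse step.

Now the geometry, point by point. The twist of one ring against the other goes from about 40° at the start to 4° at the saddle point and to about 40° at the end. The guess of 31° for the twist at the start was about 9° too narrow. The torsion angle C7-C10-C2-C4 is -176° at the saddle. On the edge where C7 faces N3, the closest contact at the transition state is H6···N3 at 1.68 Å. Where C8 passes C4, H8···S5 closes to 2.37 Å at the transition state. C10-C2 is 1.48 Å at the start, 1.49 Å at the transition state and 1.48 Å at the end. The angle C7-C10-C2 runs from 120° at the start to 121° in the transition structure and to 120° at the end. The potential imitates ωB97M-V/def2-TZVPD. Two side motions belong in these notes too. A turn about C7-O6 comes with the motion, and C4-S5 turns as well on the way. A second flat form, C7 beside C4, was left out.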